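`F[C:6]([CH:7]=[CH2:3])=[CH2:1].CN(C)C(=O)[CH:8]=[CH2:5]`

Both reactions use the same partner, `[CH2:5]=[CH:8]C(=O)N(C)C`, with the dimethylamide group on C8 and a methylene end at C5. Both dienes have the same chain of four carbons, C1, C6, C7 and C3. In both reactions C1-C5 and C3-C8 form, and a six-membered ring closes. C7-C6 rises to a double bond, while C3-C7, C6-C1 and C8-C5 drop to single bonds. Both transition states are endo, with the amide carbonyl group s-cis to the C8-C5 double bond and with a ring of six reacting atoms.

One thing differs: the group on C6, fluoro in `[CH2:3]=[CH:7][C:6](=[CH2:1])F` and methyl in `[CH2:3]=[CH:7][C:6](=[CH2:1])C`. C6 forms no new bond to the partner, yet it is a reacting atom: two of its bonds change order, and it stands directly next to C1, one of the two carbons that take up a new bond. What does this one exchange do to the barrier? Which forming bond has come further in each member, the one at C1 or the one at the other end of the diene? And what happens to the charge on C1?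

What follows is electronic energy at ωB97M-V/def2-TZVP on geometries from B3LYP-D3(BJ)/def2-SVP in the gas phase wherever nothing else is named, with each barrier counted from the separated molecules. In the calculation, going from the methyl member to the fluoro member raises the barrier in electronic energy above the separated molecules at ωB97M-V/def2-TZVP//B3LYP-D3(BJ)/def2-SVP in the gas phase by 1.5 kcal/mol, from 16.4 kcal/mol to 17.9 kcal/mol.

Next come the transition states. By bond order is meant the Wiberg bond order in the IAO basis, by charge the IAO charge, at B3LYP-D3(BJ)/def2-SVP. As for their place on the path, the transition state is early in both members. The group stands next to C1, so the bond to ask about is C1-C5, and then C3-C8 at the far end of the diene. At the transition state of the methyl member, C3-C8 is less advanced than C1-C5, and C1-C5 is further along than C3-C8 at the transition state of the fluoro member. Turning to the remaining measures of the two new bonds and the other reacting atoms, the two members are about the same in the mean share of their change in bond order that the two forming bonds have made, the charge on C3, the charge on C8, the charge on C5 and the synchronicity, all at the transition state.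

Where does the step end? For the two products, the reaction energy in electronic energy between the separate, relaxed molecules of the two sides at ωB97M-V/def2-TZVP//B3LYP-D3(BJ)/def2-SVP in the gas phase for the methyl member, -47.7 kcal/mol, and that for the fluoro member, -47.9 kcal/mol, are about the same. The calculation also offers a second reading of the two barriers, and here the barrier in electronic energy above the separated molecules at B3LYP-D3(BJ)/def2-SVP in the gas phase for the fluoro member, 11.0 kcal/mol, is higher than that for the methyl member, 9.1 kcal/mol.

C1 remains, the carbon beside the group. The charge on C1 at the transition state of the methyl member, -0.26 e, is more positive than that at the transition state of the fluoro member, -0.30 e.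

Does the charge on C1 go along with the barrier in this pair?

In this pair the lower barrier in electronic energy above the separated molecules at ωB97M-V/def2-TZVP//B3LYP-D3(BJ)/def2-SVP in the gas phase goes with the less negative charge on C1 at the transition state.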